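`CC(=O)[C:7]#[N+:1][N-:4]C.COC(=O)C[N:3]=[CH2:5]`

Two new bonds have to be made here, C7-N3 and N4-C5, in `CC(=O)[C:7]#[N+:1][N-:4]C.COC(=O)C[N:3]=[CH2:5]>>COC(=O)C[N:3]1[C:7](C(C)=O)=[N:1][N:4](C)[CH2:5]1`. Other bonds change type in the drawing as well. N3-C5 drops to a single bond. C7-N1 is drawn triple on the left and double on the right. N4-N1 links the two nitrogens on both sides of the arrow.

Start with the left-hand partner, `C[N-:4][N+:1]#[C:7]C(C)=O`. It is a chain of three reacting atoms. C7 carries the acetyl group and is tied to N1, which bears the formal plus charge. N1 is tied to N4, which bears the formal minus charge and a methyl group. The other partner, `[CH2:5]=[N:3]CC(=O)OC`, brings a carbon-nitrogen double bond. C5 is a methylene end, and N3 carries a methylene arm that leads to a methyl ester group.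

The acetyl group stays on C7 and the ester arm stays on N3 throughout the drawing. C7 and N4 are the two ends of the chain, and N3 and C5 are the two ends of the double bond, so joining end to end closes a ring. The ring in the drawn product has five atoms: N3, C7, N1, N4 and C5. That product is neutral at every atom as drawn.

As drawn, from left to right, this step is a 1,3-dipolar cycloaddition of a nitrile imine to an imine.

For what comes next, unless something else is named, barriers are counted from the complex of the two partners and given in electronic energy, in the gas phase, at B3LYP-D3(BJ)/def2-SVP. Bond orders are Wiberg bond orders in the IAO basis and charges are IAO charges.

Take the distance between C7 and N3, and the one between N4 and C5. 26% of the way along the stretch of the path in which the bonds change, the electronic energy at B3LYP-D3(BJ)/def2-SVP in the gas phase lies 10.3 kcal/mol above the complex of the two partners; C7-N3 measures 2.16 Å (bond order 0.25), N4-C5 measures 2.46 Å (0.16).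

Where on the path does the transition state lie? The transition state is reached at 27% of the stretch of the path in which the bonds change.

How high does it stand? The climb comes out as a 10.3 kcal/mol barrier in electronic energy above the complex of the two partners at B3LYP-D3(BJ)/def2-SVP in the gas phase. Beside it stands a 12.8 kcal/mol barrier in electronic energy above the complex of the two partners at ωB97M-V/def2-TZVP//B3LYP-D3(BJ)/def2-SVP in the gas phase.

How far have the bond changes come at that saddle point? Judged by how far the bond changes have come at the transition state, 21% on average (under 40% early, over 60% late), the transition state is early; the per cent of the stretch says where it lies on the way, which is another measure.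

Do the two new bonds change together or one after the other? Along the path C7-N3 changes before N4-C5. C7-N3 has made half of its change by 40% of the stretch of the path in which the bonds change, and N4-C5 has made half of its change by 65% of that stretch. The path runs in one stage.

Now look at C5 and N4 once again, and at C7 and N3. 74% of the way along the stretch of the path in which the bonds change, the electronic energy at B3LYP-D3(BJ)/def2-SVP in the gas phase lies 18.1 kcal/mol below the complex of the two partners; C7-N3 measures 1.46 Å (bond order 0.97), N4-C5 measures 1.94 Å (0.61). From the point at 74% of that stretch the energy has 25.5 kcal/mol yet to fall to the minimum at the product end of the path. The calculation gives a -43.6 kcal/mol reaction energy in electronic energy between the minima at the two ends of the path at B3LYP-D3(BJ)/def2-SVP in the gas phase.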